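`COc1cccc(-c2ccc[c:4]([N+:9]#[C-:3])c2)c1`

The bond C4-C3 has to be made and the bond C4-N9 has to be broken, and both belong to the same ring carbon, C4. In the reactant, `COc1cccc(-c2ccc[c:4]([N+:9]#[C-:3])c2)c1`, C4 is a carbon of a benzene ring and carries the nitrogen N9, which is triply bonded to the terminal carbon C3; the formal charges are plus on N9 and minus on C3. In the product, `COc1cccc(-c2ccc[c:4]([C:3]#[N:9])c2)c1`, C4 carries C3, C3 is triply bonded to N9, and the formal charges are gone. The carbon-nitrogen triple bond of the group is drawn in both structures, so the drawing assigns it no change. A further benzene ring is joined by a single bond to the ring that holds C4, at a position meta to C4, and it bears a methoxy group meta to that link. This part of the molecule stands unchanged in the drawing. No atom enters or leaves, and the whole question therefore concerns which end of the two-atom group is attached to the ring.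

The step drawn here, read from left to right, is a rearrangement of an isocyanide to a nitrile.

The drawing leaves several matters open, and this discussion treats them for a single path of a single molecule, claiming nothing beyond it. How high is the barrier to this exchange at C4? How many stages does the path have? Where along it does the transition state lie? Do the two bonds change together or one after the other? And how do the two ends of the path compare in energy?

What follows is electronic energy at B3LYP-D3(BJ)/def2-SVP in the gas phase wherever nothing else is named, with each barrier counted from the minimum at the reactant end of the path. By bond order is meant the Wiberg bond order in the IAO basis.

The atoms to watch are those at C4, and the two distances from it to C3 and N9 say where they stand: at 4% of the stretch of the path in which the bonds change the electronic energy at B3LYP-D3(BJ)/def2-SVP in the gas phase is 20.1 kcal/mol above the minimum at the reactant end of the path, with C4-C3 at 2.27 Å (bond order 0.06), C4-N9 at 1.43 Å (0.96).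

The next place to look is the top of the climb, and the shape of the path comes with it. The path has a single stage. The transition state lies at 63% of the stretch of the path in which the bonds change, and judged by how far the bond changes have come, the transition state is late. At that saddle point the distances at C4 are again the thing to read: at 63% of the stretch of the path in which the bonds change the electronic energy at B3LYP-D3(BJ)/def2-SVP in the gas phase is 42.1 kcal/mol above the minimum at the reactant end of the path, with C4-C3 at 1.64 Å (bond order 0.69), C4-N9 at 1.79 Å (0.44). The calculation assigns the step a barrier in electronic energy above the minimum at the reactant end of the path at B3LYP-D3(BJ)/def2-SVP in the gas phase that comes to 42.1 kcal/mol. Beside it stands a barrier in electronic energy above the minimum at the reactant end of the path at ωB97M-V/def2-TZVP//B3LYP-D3(BJ)/def2-SVP in the gas phase that comes to 37.1 kcal/mol.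

The question of sequence goes to the midpoint of each bond change. C4-C3 reaches half of its change at 54% of the stretch of the path in which the bonds change, and C4-N9 reaches half of its change at 57% of that stretch.

Beyond the saddle point, the same two distances at C4 are worth reading once more: at 98% of the stretch of the path in which the bonds change the electronic energy at B3LYP-D3(BJ)/def2-SVP in the gas phase is 22.1 kcal/mol above the minimum at the reactant end of the path, with C4-C3 at 1.49 Å (bond order 0.99), C4-N9 at 2.21 Å (0.05).

The point at 98% of that stretch is not the path's end: its energy stands 41.3 kcal/mol above the minimum at the product end of the path. For the whole step the calculation gives a reaction energy of -19.2 kcal/mol in electronic energy between the minima at the two ends of the path at B3LYP-D3(BJ)/def2-SVP in the gas phase.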